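Student: How high is the barrier of this step, and what does that number depend on?

Tutor: Look at the drawing first: `C[C:4]#[N+:3][CH2-:6].COC[C:8]#[C:1]C>>COC[C:8]1=[C:1](C)[C:4](C)=[N:3][CH2:6]1`. In the first partner, C4 carries a methyl group and is triple-bonded to N3. N3 is joined to the methylene end C6, which bears the formal negative charge. In the alkyne, C1 carries a methyl group and C8 carries a methoxymethyl group. The new bonds are C4-C1 and C6-C8. The drawn product holds a five-membered ring with one nitrogen in it.

As drawn, from left to right, this step is a 1,3-dipolar cycloaddition of a nitrile ylide to an alkyne.

Now let us reason from the structures alone, as a forecaster did. The forecaster reasoned that nitrile ylides were among the most reactive dipoles. The forecaster pictured the filled orbital of the dipole donating into the empty orbital of the alkyne. The forecaster judged the alkyne unactivated, since it saw no strong acceptor on C1 or C8. It expected a small extra penalty from the two substituents. The forecaster reasoned that the reactivity of the dipole would still keep the barrier in check. On the energy of the whole step, two sigma bonds should replace two pi bonds, one of them a high-energy alkyne pi bond. The forecaster reasoned that the charge separation of the dipole would be quenched in the neutral imine. It expected a strongly negative reaction energy.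

One convention comes first: unless the sentence names something else, read every energy as electronic energy at ωB97M-V/def2-TZVP on geometries from B3LYP-D3(BJ)/def2-SVP in the gas phase and every barrier as measured from the separated molecules. Counted that way, the step has a barrier that comes to 8.9 kcal/mol in electronic energy above the separated molecules at ωB97M-V/def2-TZVP//B3LYP-D3(BJ)/def2-SVP in the gas phase. The blind forecast of 11.0 kcal/mol for the barrier in electronic energy above the separated molecules at ωB97M-V/def2-TZVP//B3LYP-D3(BJ)/def2-SVP in the gas phase lies 2.1 kcal/mol over the calculated value.

Your question has a second part, the starting point of the count. The two partners also form a complex at the reactant end of the path. That minimum is a starting point of its own, and the saddle point then stands at a barrier that comes to 13.1 kcal/mol in electronic energy above the complex of the two partners at ωB97M-V/def2-TZVP//B3LYP-D3(BJ)/def2-SVP in the gas phase.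

Turning to the level of theory, with the saddle point and the minima on both sides kept as optimised at B3LYP-D3(BJ)/def2-SVP, the barrier in electronic energy above the separated molecules in the gas phase comes to 6.3 kcal/mol at B3LYP-D3(BJ)/def2-SVP, 7.9 kcal/mol at B3LYP-D3(BJ)/def2-TZVP, 6.7 kcal/mol at PBE0-D3(BJ)/def2-TZVP, 8.5 kcal/mol at ωB97X-D/def2-SVP and 8.9 kcal/mol at ωB97M-V/def2-TZVP. Each of the other levels can be set against the one that made the geometries. Set against B3LYP-D3(BJ)/def2-SVP, B3LYP-D3(BJ)/def2-TZVP//B3LYP-D3(BJ)/def2-SVP raises the barrier, counted from the separated molecules, by 1.6 kcal/mol; both barriers are in electronic energy in the gas phase. Set against B3LYP-D3(BJ)/def2-SVP, PBE0-D3(BJ)/def2-TZVP//B3LYP-D3(BJ)/def2-SVP moves the barrier, counted from the separated molecules, by 0.4 kcal/mol: the two values count as about the same; both barriers are in electronic energy in the gas phase. Set against B3LYP-D3(BJ)/def2-SVP, ωB97X-D/def2-SVP//B3LYP-D3(BJ)/def2-SVP raises the barrier, counted from the separated molecules, by 2.2 kcal/mol; both barriers are in electronic energy in the gas phase.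

Last, let us see where the step leads. The step has a reaction energy of -91.4 kcal/mol in electronic energy between the minima at the two ends of the path at ωB97M-V/def2-TZVP//B3LYP-D3(BJ)/def2-SVP in the gas phase. It shows a reaction energy of -87.0 kcal/mol in electronic energy between the minima at the two ends of the path at B3LYP-D3(BJ)/def2-SVP in the gas phase. It reaches a reaction energy of -96.4 kcal/mol in electronic energy between the separate, relaxed molecules of the two sides at ωB97M-V/def2-TZVP//B3LYP-D3(BJ)/def2-SVP in the gas phase. The blind forecast of -75.0 kcal/mol for the reaction energy in electronic energy between the separate, relaxed molecules of the two sides at ωB97M-V/def2-TZVP//B3LYP-D3(BJ)/def2-SVP in the gas phase lies 21.4 kcal/mol over the calculated value.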